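We start at the reactant end of the path, where no bond has started to change: `C/[N:6]=[C:8](\c1ccc(-c2ccccc2Cl)cc1)[N:9]=[N+:1]=[N-:7]>>C[n:6]1[c:8](-c2ccc(-c3ccccc3Cl)cc2)[n:9][n:1][n:7]1`. As drawn, from left to right, this step is an azide-tetrazole ring closure.

I read this the way I read any drawing on a group-meeting slide: atom by atom, left side and then right side. On the left is an open chain. The central carbon, C8, carries three things: a double bond to N6, a single bond to N9, and an aryl group. N6 carries a methyl group and is otherwise bonded to C8 alone. N9 is the inner nitrogen of the azide group, which runs from N9 through N1 to N7, with the positive formal charge on N1 and the negative formal charge on N7. N7 is the bare end of the azide, with no group on it. Trace the chain from one end to the other and you go N6, C8, N9, N1, N7, so the two atoms that have to meet are N6 and N7.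

The aryl group on C8 is a benzene ring with a second benzene ring at its para position, and that second ring has a chlorine on the carbon next to the bond between the two rings.

On the right is a five-membered ring of one carbon and four nitrogens, the tetrazole. Going round it, you meet N6, C8, N9, N1 and N7. The methyl group has stayed on N6 and the aryl group on C8, and the formal charges of the azide are gone from the drawing.

Now the bookkeeping. One bond forms: N6-N7, which closes the ring. Nothing leaves and nothing comes in, so the reactant and the product are isomers. C8-N9, single on the left, gains double-bond character. N6-C8 and N9-N1, both double on the left, drop to single bonds when the ring is written with alternating bonds. So the new bond joins the methyl-bearing nitrogen N6 to the bare azide end N7, and the aryl group sits on C8, right next to N6.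

A bond's progress is the share made of its change in Wiberg bond order from end to end of the path; the energies, electronic, in the gas phase, at B3LYP-D3(BJ)/def2-SVP, count from the minimum at the reactant end of the path. The step has a barrier of 13.0 kcal/mol and a reaction energy of -18.2 kcal/mol. The saddle point has N6-N7 at 2.20 Å (bond order 0.32). The forming bond has come 23% of its way at the saddle point; the 382 steps of its class computed alike show a median of 36%, eight of ten between 23% and 39%: this step lies at the lower edge of that span, within a point of its end. Up to a reaction energy of +0.9 kcal/mol, their median, these steps make up the half with the lower reaction energies, with saddle points at a median of 25%; the other half at 38%: in this class the bonds have come less far at the saddle points of the steps with the lower reaction energies; this step is of the half with the lower reaction energies. Beside two other classes computed alike, from the most downhill on, each with its median reaction energy and the median of how far the bonds have come at its saddle points: a 1,3-dipolar cycloaddition of an azomethine imine to an alkyne, 57 steps: -58.7 kcal/mol, 24%; a transfer of two hydrogens from an amine borane to a carbonyl group, 97 steps: -15.3 kcal/mol, 38%; this step's class, 382 steps: +0.9 kcal/mol, 36%. A next step of this step's class has 13 points to allow for around the class's median: eight of ten or more of its steps keep within that; less far the lower that next step's reaction energy. At the more reliable ωB97M-V/def2-TZVP the median reaction energy for this step's class would be about -5 kcal/mol in place of +0.9 kcal/mol, so over half of the steps counted for it are downhill, not uphill.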